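`C/[CH:2]=[CH:3]/CCC/[CH:5]=[C:7](\C(F)(F)F)[CH:6]=[CH2:4]`

In the structures as drawn, a methyl group sits on C2, a trifluoromethyl group sits on C7, and a chain of three methylene groups links C3 to C5: `C/[CH:2]=[CH:3]/CCC/[CH:5]=[C:7](\C(F)(F)F)[CH:6]=[CH2:4]>>C[C@H:2]1[CH2:4][CH:6]=[C:7](C(F)(F)F)[C@H:5]2CCC[C@@H:3]21`. As drawn, from left to right, this step is an intramolecular Diels-Alder reaction.

The reactant is one open-chain molecule with three carbon-carbon double bonds, and all the reacting atoms belong to it. The diene runs through C5, C7, C6 and C4, with double bonds between C5 and C7 and between C6 and C4, and a single bond between C7 and C6. One end of the diene, C4, is a methylene end. The other end, C5, bears one hydrogen and the chain. The inner carbon C7 carries the trifluoromethyl group, and the inner carbon C6 bears one hydrogen. As drawn, the chain and the trifluoromethyl group stand on the same side of the double bond between C5 and C7. The third double bond, between C2 and C3, is the two-carbon partner. Each of its carbons bears one hydrogen, and the methyl group on C2 and the chain on C3 stand on opposite sides of it.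

Two bonds are new: C4-C2 forms between the methylene end and the methyl-bearing carbon, and C5-C3 forms between the two carbons that carry the ends of the chain. C2-C3 drops to a single bond, C4-C6 drops to a single bond, C7-C5 drops to a single bond, and C6-C7 rises to a double bond. The product holds a new six-membered ring, and the chain closes a five-membered ring fused to it at C3 and C5. C2, C3 and C5 are now stereocentres, drawn with defined configuration.

Electronic energies in the gas phase, barriers from the reactant at its lowest located minimum; both levels on geometries from B3LYP-D3(BJ)/def2-SVP. 25.0 kcal/mol at M06-2X/def2-TZVP, 24.8 kcal/mol at ωB97M-V/def2-TZVP: this step's barrier moves by -0.2 kcal/mol between the two. That move has a median of +0.2 kcal/mol in its class (329 steps computed alike) and runs from -0.2 kcal/mol to +0.7 kcal/mol in eight of ten: this step lies at the lower edge of that span. Between M06-2X/def2-TZVP and ωB97M-V/def2-TZVP the class's median move is small, +0.2 kcal/mol: on a next step of this class computed alike it is the allowance that counts: 0.5 kcal/mol around the barrier at M06-2X/def2-TZVP with the median added, as in eight of ten or more of these steps. Held against this step: the sum, 25.2 kcal/mol, lies 0.4 kcal/mol from the barrier at ωB97M-V/def2-TZVP, 24.8 kcal/mol: inside the allowance.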